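Let us begin with what stands on the board: two molecules and one question of orientation. The three-atom partner is `C[N+:1](=[CH2:4])[N-:3]C(=O)C(F)(F)F`. It carries a methyl group on N1, a methylene end, C4, double-bonded to N1, and a trifluoroacetyl group on N3. The formal positive charge sits on N1 and the formal negative charge on N3. Its partner is the alkyne `Fc1c(F)c(F)c([C:7]#[CH:6])c(F)c1F`, with a pentafluorophenyl ring on C7 and a hydrogen on C6.

These two can join in two ways. One way is the substituted carbon at carbon path, `C[N+:1](=[CH2:4])[N-:3]C(=O)C(F)(F)F.Fc1c(F)c(F)c([C:7]#[CH:6])c(F)c1F>>C[N:1]1[CH2:4][C:7](c2c(F)c(F)c(F)c(F)c2F)=[CH:6][N:3]1C(=O)C(F)(F)F`. Here C4-C7 forms and N3-C6 forms, and the ring runs N1, C4, C7, C6, N3 and closes back on N1. The other way is the substituted carbon at nitrogen path, `C[N+:1](=[CH2:4])[N-:3]C(=O)C(F)(F)F.Fc1c(F)c(F)c([C:7]#[CH:6])c(F)c1F>>C[N:1]1[CH2:4][CH:6]=[C:7](c2c(F)c(F)c(F)c(F)c2F)[N:3]1C(=O)C(F)(F)F`. Here C4-C6 forms and N3-C7 forms, and the ring runs N1, C4, C6, C7, N3. On both paths C4-N1 drops to a single bond. Each product, as drawn, holds a five-membered ring with a carbon-carbon double bond inside it. The pentafluorophenyl ring stays on C7 throughout, and the whole fork lies in what C7 ends up bonded to: C4 on one path, N3 on the other.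

We leave three things open. How evenly are the two new bonds being made on each path? How high is each barrier? And what tells the two transition states apart?

Now to our terms for progress and charge: the charges are IAO charges and the bond orders are of Wiberg's kind, in the IAO basis, at B3LYP-D3(BJ)/def2-SVP. We start with what the two paths share. The transition state is early in both paths. The two paths are about the same in the mean share of their change in bond order that the two forming bonds have made and the charge on C4, all at the transition state. Energies enter next, and we fix their convention: here the level is ωB97M-V/def2-TZVP//B3LYP-D3(BJ)/def2-SVP in the gas phase, energies are told in electronic energy and a barrier is measured from the separated molecules, save where something else is named. For the two products, the reaction energy in electronic energy between the separate, relaxed molecules of the two sides at ωB97M-V/def2-TZVP//B3LYP-D3(BJ)/def2-SVP in the gas phase on the substituted carbon at nitrogen path, -59.4 kcal/mol, and that on the substituted carbon at carbon path, -59.8 kcal/mol, are about the same.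

Now for what differs. We look at the pair of forming bonds on each path. The synchronicity at the transition state of the substituted carbon at nitrogen path, 0.41, is smaller than that at the transition state of the substituted carbon at carbon path, 0.88. Taking the substituted carbon at nitrogen path by itself, at the transition state of the substituted carbon at nitrogen path, N3-C7 is less advanced than C4-C6.

Next we read the two alkyne carbons. The carbon joining C4 is C7 on the substituted carbon at carbon path and C6 on the substituted carbon at nitrogen path, and the carbon joining N3 is the other one in each case. The transition state of the substituted carbon at carbon path carries a charge of -0.09 e on C7 at the transition state of the substituted carbon at carbon path and a charge of -0.14 e on C6. The transition state of the substituted carbon at nitrogen path carries a charge of -0.20 e on C6 at the transition state of the substituted carbon at nitrogen path and a charge of 0.01 e on C7.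

How high, then, is each barrier, counted from the common zero of the separated pair? From the substituted carbon at nitrogen path to the substituted carbon at carbon path the barrier in electronic energy above the separated molecules at ωB97M-V/def2-TZVP//B3LYP-D3(BJ)/def2-SVP in the gas phase goes up by 1.9 kcal/mol, from 8.3 kcal/mol to 10.2 kcal/mol. On these barriers, the substituted carbon at nitrogen path is favoured over the substituted carbon at carbon path, of the paths computed. For a look at how far the gap hangs on the method, the barrier in electronic energy above the separated molecules at B3LYP-D3(BJ)/def2-SVP in the gas phase on the substituted carbon at carbon path, 5.5 kcal/mol, is higher than that on the substituted carbon at nitrogen path, -0.2 kcal/mol.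

One atom is still to be read, and that is N3, the nitrogen that takes a new bond to carbon on both paths. The charge on N3 at the transition state of the substituted carbon at nitrogen path, -0.34 e, is more negative than that at the transition state of the substituted carbon at carbon path, -0.30 e.

Does the charge on N3 go along with the barrier here?

In this pair the lower barrier in electronic energy above the separated molecules at ωB97M-V/def2-TZVP//B3LYP-D3(BJ)/def2-SVP in the gas phase goes with the more negative charge on N3 at the transition state.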